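What happens at the reacting atoms of this step, and what can be said of its computed barrier? In `CCCC[C:5](C)=[O+:9][BH3-:3]>>CCCC[C@@H:5](C)[O:9][BH2:3]`, C5 carries a methyl group and a butyl chain and is doubly bonded to O9, which bears a formal positive charge and is bonded to B3. The step drawn here, read from left to right, is a hydride shift from boron to carbon in the Lewis adduct of a borane and a carbonyl compound. The reactant is the adduct of borane with methyl butyl ketone, and B3 bears a formal negative charge and three hydrogens, one of them H3. H3 passes from B3 to C5: the H3-C5 bond forms and the B3-H3 bond breaks. In the same step C5-O9 drops to a single bond. The product is a neutral alkoxyborane with two hydrogens on B3. Its C5 carries the former H3, O9, the methyl group and the butyl chain, with the configuration defined as drawn. No structure was relaxed in a solvent model: each such model acts on the gas-phase geometries as they are; the level is B3LYP-D3(BJ)/def2-SVP throughout, and the kind of energy is electronic; barriers are heights above the reactant at its lowest located minimum. From the gas phase to a conductor-like polarizable continuum model of acetonitrile this step's barrier goes from 18.0 kcal/mol to 20.2 kcal/mol; that makes a shift of +2.2 kcal/mol. Looking at all 257 counted steps of this class, a median shift of +2.8 kcal/mol is found, and a span of +2.0 kcal/mol to +3.4 kcal/mol for eight of ten; this step is one of the counted; it lies within that span. If a further step of this class is in question, to get the barrier in the conductor-like model of acetonitrile, add 2.8 kcal/mol to the one in the gas phase, plus or minus 0.8 kcal/mol, the span's greatest distance from the median; that margin is on the change of medium alone. Taking this step as the case, 18.0 kcal/mol plus 2.8 kcal/mol is 20.8 kcal/mol, while the conductor-like model of acetonitrile gives 20.2 kcal/mol, and that leaves 0.6 kcal/mol, inside the margin; had nothing been added, 2.2 kcal/mol would lie between the two.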